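In `C/[N:9]=[N+:8](\C)[N-:6]C(=O)C(F)(F)F` a chain of three nitrogen atoms carries a substituent on each atom: N9 bears a methyl group, the middle atom N8 bears another methyl group, and N6 bears a trifluoroacetyl group. N9 and N8 are joined by a double bond, N8 carries the formal positive charge, and N6 carries the formal negative charge. In `O=[N+]([O-])[CH:3]=[CH2:7]` the nitro group stands on C3, which also bears one hydrogen atom, and C7 is a methylene end; C3 and C7 are joined by a double bond. The product side is `C[N:9]1[N:8](C)[N:6](C(=O)C(F)(F)F)[CH2:7][C@@H:3]1[N+](=O)[O-]`. The step drawn here, read from left to right, is a 1,3-dipolar cycloaddition of an azimine to an alkene. Two bonds form, and each joins an end of the nitrogen chain to a carbon of the alkene. N9-C3 is a new bond, linking the methyl-bearing nitrogen to the nitro-bearing carbon. N6-C7 is a new bond as well, linking the trifluoroacetyl-bearing nitrogen to the methylene carbon. N9-N8 drops to a single bond. C3-C7 drops to a single bond. The product is a saturated five-membered ring of three nitrogen atoms and two carbon atoms. The ring runs N9, N8, N6, C7, C3 and closes back on N9. Its three nitrogen atoms carry no formal charge. C3 now bears four different substituents, namely the nitro group, a hydrogen atom, N9 and C7, and it is drawn as a stereocentre with one configuration. By reaction energy is meant the difference between the separate, relaxed molecules of the two sides; the energies are electronic, in the gas phase; only the level of the energy changes: the geometries are those of B3LYP-D3(BJ)/def2-SVP. The reaction energy of this step is -42.7 kcal/mol at M06-2X/def2-TZVP, -44.9 kcal/mol at ωB97M-V/def2-TZVP; the shift is -2.2 kcal/mol. In this class, with 232 steps counted, the shift has a median of -2.1 kcal/mol, eight of ten from -2.6 kcal/mol to -1.2 kcal/mol; among those counted, this step lies inside that span. As to a further step of the class, the reaction energy at ωB97M-V/def2-TZVP is estimated as the one at M06-2X/def2-TZVP less 2.1 kcal/mol, usually to within 0.9 kcal/mol, as far as that span reaches from the median; that margin is on the change of level alone. This step by the rule: -42.7 kcal/mol less 2.1 kcal/mol comes to -44.8 kcal/mol, against -44.9 kcal/mol at ωB97M-V/def2-TZVP; 0.1 kcal/mol apart, inside the margin.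

How often such an estimate holds was counted on some computed cases of the class; for further cases it may hold less often.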